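I start with what is drawn. The fluoro member is `F[C:9]([CH:8]=[CH2:2])=[CH2:6].N#Cc1cccc([CH:1]=[O:7])c1>>N#Cc1cccc([C@H:1]2[CH2:2][CH:8]=[C:9](F)[CH2:6][O:7]2)c1`. The methyl member is `C[C:9]([CH:8]=[CH2:2])=[CH2:6].N#Cc1cccc([CH:1]=[O:7])c1>>C[C:9]1=[CH:8][CH2:2][C@H:1](c2cccc(C#N)c2)[O:7][CH2:6]1`. The aldehyde is the same in both, with the cyano group on its ring. C1 is the carbonyl carbon and carries that ring. O7 is the carbonyl oxygen. On the other partner, C2 and C6 are the two methylene ends, and neither carries a group. The one group that varies sits on C9. C9 takes on no new bond of its own. It stands next to C6, the end that goes to O7. C8 stands next to C2. C2-C1 forms. C6-O7 forms. C8-C9 rises to a double bond. C2-C8, C9-C6 and C1-O7 each drop to a single bond. The product holds a ring of six atoms.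

Now, what would the group do? The forecaster reasoned that the barrier should depend on how readily the diene gives electron density to the carbonyl carbon. The forecaster reasoned that a methyl group on C9 would push electron density into the diene. It reasoned that fluorine would give a little through its lone pairs. The forecaster judged that the inductive pull of fluorine would dominate and would work against the electron flow. The forecaster expected the methyl member to have the lower barrier by a definite gap.

Unless the sentence names something else, read every energy as electronic energy at ωB97M-V/def2-TZVP on geometries from B3LYP-D3(BJ)/def2-SVP in the gas phase and every barrier as measured from the separated molecules. On the order of the two barriers, the blind forecast that the methyl member would have the lower barrier holds: the barrier in electronic energy above the separated molecules at ωB97M-V/def2-TZVP//B3LYP-D3(BJ)/def2-SVP in the gas phase for the fluoro member, 28.0 kcal/mol, is higher than that for the methyl member, 25.2 kcal/mol. The blind forecast of 2.0 kcal/mol for the gap by which the methyl member would lie below the other, both barriers taken in electronic energy above the separated molecules at ωB97M-V/def2-TZVP//B3LYP-D3(BJ)/def2-SVP in the gas phase, came out 0.8 kcal/mol too small, which counts as a hit.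

I state the change itself plainly, going from the methyl member to the fluoro member: the barrier in electronic energy above the separated molecules at ωB97M-V/def2-TZVP//B3LYP-D3(BJ)/def2-SVP in the gas phase of the fluoro member lies 2.8 kcal/mol above that of the methyl member.

Next I look at the transition states. In each member the reacting atoms form a ring of six atoms, and the shape is endo. The bond orders are of Wiberg's kind, in the IAO basis and the charges are IAO charges, at B3LYP-D3(BJ)/def2-SVP. I take the forming bonds one at a time. C6-O7 stands beside the carbon that bears the group. C2-C1 stands at the other end of the diene. The two members are about the same in the share of its change in bond order that C2-C1 has made, the share of its change in bond order that C6-O7 has made, the charge on C2, the charge on C1 and the charge on O7, all at the transition state.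

One atom remains, and I go to it now. C6 is the methylene end beside C9. The charge on C6 at the transition state of the methyl member, -0.13 e, is more positive than that at the transition state of the fluoro member, -0.16 e.

How far along the path do the saddle points sit? The transition state is central in both members.

Where does the step end? The reaction energy in electronic energy between the separate, relaxed molecules of the two sides at ωB97M-V/def2-TZVP//B3LYP-D3(BJ)/def2-SVP in the gas phase for the fluoro member, -24.0 kcal/mol, is higher than that for the methyl member, -26.3 kcal/mol.

I close with the method that built the geometries: the barrier in electronic energy above the separated molecules at B3LYP-D3(BJ)/def2-SVP in the gas phase for the fluoro member, 22.5 kcal/mol, is higher than that for the methyl member, 19.3 kcal/mol.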